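The reactant `[O:9]=[C:1]1[CH2:2][CH2:7][CH2:6][CH2:4]1` is a five-membered ring. C1 carries the carbonyl oxygen O9, and the other four ring atoms, C2, C7, C6 and C4, are plain methylene groups. C2 and C4 sit next to the carbonyl carbon; C7 and C6 sit opposite it. On the product side stand two molecules of `C=C` and one of `[C-:1]#[O+:9]`. To get there, three ring bonds are given up: C1-C2 breaks, C1-C4 breaks, and C7-C6 breaks. What remains of the ring are the pairs C2-C7 and C6-C4, each of which rises to a double bond, and O9-C1, drawn double in the reactant and triple in the product.

What would one expect from the drawing alone? The forecaster reasoned that three carbon-carbon single bonds are paid for with only two new pi bonds and a stronger carbon-oxygen bond. It reasoned that the emerging p orbitals on the four methylene carbons would have to turn from ring alignment into pi alignment. On these grounds the barrier was expected to rival or exceed the cost of cleaving one single bond outright. The forecaster thought that the bonds next to the carbonyl group were the weakest in the ring, and that carbon monoxide would be a very stable leaving fragment. It pictured a symmetric saddle point in which the two bonds at C1 would be stretched more than C7-C6, and it concluded that C1-C2 would be further along in bond order than C7-C6.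

The energies at ωB97X-D3/def2-TZVP are electronic energies in the gas phase, each side as the set optimised it, the molecules of a side together as one complex: the energies and the saddle point come from the data set of Grambow, Pattanaik and Green, which checked that the motion of the imaginary mode fits the bonds that change and reports no path followed down from the saddle point. Ours, at B3LYP-D3(BJ)/def2-SVP on the set's geometries, are the bond orders (Wiberg, IAO basis), the IAO charges and any energy named at that level.

At the saddle point the reacting atoms form a ring of five atoms, and the optimised structure has lengths of 2.11 Å for C1-C2 and 2.35 Å for C7-C6 and 2.10 Å for C1-C4 at the transition state. For comparison, the ring begins with a C1-C2 distance of 1.52 Å in the reactant and a C7-C6 distance of 1.54 Å. For the bond beside the carbonyl group, the blind forecast of 2.15 Å for C1-C2 at the transition state came out 0.04 Å too long, which counts as a hit. The forecast of 1.95 Å for C7-C6 came out 0.40 Å too short.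

A length says how stretched a bond is; the bond orders say what is left of it. The calculation finds C1-C2 with a bond order of 0.37 and C7-C6 with a bond order of 0.34. On how far each has come: C1-C2 has made 62% of its change in bond order, and C7-C6 has made 66% of its change in bond order. As to these two bonds set against each other, the blind forecast that C1-C2 would be further along than C7-C6 at the transition state does not hold: at the transition state, C7-C6 and C1-C2 are about equally far along. The two future alkene bonds show the other side of this, with C2-C7 with a bond order of 1.56 at the transition state and C6-C4 with a bond order of 1.56. Seen as a whole, the transition state is late.

How high is the climb? The data set has a 91.6 kcal/mol barrier above the reactant. On that height, the blind forecast of 98.0 kcal/mol for the barrier came out 6.4 kcal/mol too high. The two sides differ by a reaction energy of 56.4 kcal/mol. For the way back there is a reverse barrier of 35.2 kcal/mol above the products' complex.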